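Question: what happens to the bonds of the azide `COC(=O)N=[N+]=[N-]` and the alkyne `C#Cc1cc(F)cc(F)c1` as they react, and where on the path does the transition state lie?

At the reactant end of the path stand the two molecules as drawn, and their atoms carry the labels of the reaction `COC(=O)[N:8]=[N+:1]=[N-:2].Fc1cc(F)cc([C:5]#[CH:9])c1>>COC(=O)[n:8]1[n:1][n:2][c:5](-c2cc(F)cc(F)c2)[cH:9]1`. In the azide, N8 carries the ester group and is doubly bonded to N1. N1 bears the formal positive charge and is doubly bonded to N2, the terminal nitrogen, which bears the formal negative charge. In the alkyne, C5 carries a phenyl ring with two fluorine atoms on it. C5 is triply bonded to C9, the terminal carbon, which keeps its hydrogen in the product. The product `COC(=O)[n:8]1[cH:9][c:5](-c2cc(F)cc(F)c2)[n:2][n:1]1` holds a five-membered ring. Its ring atoms are N8, N1, N2, C5 and C9, in that order around the ring, with the ester group on N8 and the fluorinated phenyl ring on C5. Two bonds form as drawn, N8-C9 and N2-C5. No bond to the ester group or to the fluorinated phenyl ring is drawn as changing.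

As drawn, from left to right, this step is a 1,3-dipolar cycloaddition of an azide to an alkyne.

Two conventions apply to all that comes. Unless the sentence names something else, read every energy as electronic energy at B3LYP-D3(BJ)/def2-SVP in the gas phase and every barrier as measured from the complex of the two partners. Here by bond order is meant the Wiberg bond order in the IAO basis.

The atoms to watch are N8 and C9, and N2 and C5. In the calculation, once 25% of the stretch of the path in which the bonds change lies behind, the electronic energy at B3LYP-D3(BJ)/def2-SVP in the gas phase has come to 18.6 kcal/mol above the complex of the two partners; N8-C9 measures 2.22 Å (bond order 0.21), N2-C5 measures 2.33 Å (0.20).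

Where does the transition state lie? The transition state lies at 33% of the stretch of the path in which the bonds change.

How high does it stand? The calculation finds a barrier of 19.1 kcal/mol in electronic energy above the complex of the two partners at B3LYP-D3(BJ)/def2-SVP in the gas phase. Beside it stands a barrier of 24.4 kcal/mol in electronic energy above the complex of the two partners at ωB97M-V/def2-TZVP//B3LYP-D3(BJ)/def2-SVP in the gas phase.

How far have the two forming bonds come at the transition state? The two forming bonds have made 22% of their change in bond order at the transition state, on average: by that measure (under 40% early, over 60% late) it is early; where it lies on the way, in per cent of the stretch, is another measure.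

Which of N8-C9 and N2-C5 has come further there? N8-C9 and N2-C5 are about equally far along at the transition state.

Do these two bonds change together or one after the other along the path? Along the path N8-C9 and N2-C5 change together.

At what point has each of them made half of its change? N8-C9 has made half of its change by 57% of the stretch of the path in which the bonds change, and N2-C5 has made half of its change by 58% of that stretch.

The path runs in one stage.

Now look again at N8-C9 and N2-C5 on the computed path: once 76% of the stretch of the path in which the bonds change lies behind, the electronic energy at B3LYP-D3(BJ)/def2-SVP in the gas phase has come to 10.9 kcal/mol below the complex of the two partners; N8-C9 measures 1.71 Å (bond order 0.87), N2-C5 measures 1.70 Å (0.90).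

The point at 76% of that stretch is not the path's end: its energy stands 53.1 kcal/mol above the minimum at the product end of the path. The calculation gives a reaction energy that comes to -64.0 kcal/mol in electronic energy between the minima at the two ends of the path at B3LYP-D3(BJ)/def2-SVP in the gas phase.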